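`CC(C)C[c:10]1[n:3][n:1][cH:11][n:4][n:7]1.[CH:8]#[CH:6]`

Notes to self on this one. Start with what sits on the reacting atoms. C10 carries the isobutyl group and C11 carries only a hydrogen. C10 has N3 and N7 as ring neighbours, C11 has N1 and N4. The ring has six atoms, four of them nitrogen. C10 and C11 stand across the ring from each other, joined by N3-N1 on one side and by N7-N4 on the other. The partner is acetylene, with one hydrogen each on C6 and C8.

The step as drawn: `CC(C)C[c:10]1[n:3][n:1][cH:11][n:4][n:7]1.[CH:8]#[CH:6]>>CC(C)C[C@:10]12[N:3]=[N:1][C@H:11]([N:4]=[N:7]1)[CH:6]=[CH:8]2`.

The step drawn here, read from left to right, is a Diels-Alder reaction of an azine with an alkyne.

Two bonds form, C10-C8 and C11-C6. In the drawn adduct N3-N1 and N7-N4 rise to double bonds, and C8-C6 drops to a double bond.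

From the structures the forecaster expected the two ends of the ring to behave unequally. The forecaster thought the four nitrogens would make the ring strongly electron-poor. The forecaster reasoned that the carbon bearing only hydrogen would engage first and that C11-C6 would shorten ahead of C10-C8. The forecaster assumed that a simple alkyl group would perturb the ring only slightly. The step should therefore run in one stage through a single transition state. The forecaster reasoned that this transition state would sit in the middle of the path. The forecaster judged acetylene to be an unactivated partner and expected that to show in the barrier.

Now follow the path. For everything below, the level is B3LYP-D3(BJ)/def2-SVP in the gas phase, the energies are given in electronic energy and a barrier is counted from the complex of the two partners, unless something else is named. Bond orders are Wiberg bond orders in the IAO basis.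

Look at C10-C8 and C11-C6: once 4% of the stretch of the path in which the bonds change lies behind, the electronic energy at B3LYP-D3(BJ)/def2-SVP in the gas phase has come to 9.0 kcal/mol above the complex of the two partners; C10-C8 measures 2.58 Å (bond order 0.06), C11-C6 measures 2.59 Å (0.06).

Where does the transition state lie? The transition state is reached at 43% of the stretch of the path in which the bonds change.

How high is the climb? The calculation reaches a barrier that comes to 21.6 kcal/mol above the complex of the two partners, in electronic energy at ωB97M-V/def2-TZVP//B3LYP-D3(BJ)/def2-SVP in the gas phase. On the path itself, the calculation has a barrier that comes to 18.6 kcal/mol above the complex of the two partners, in electronic energy at B3LYP-D3(BJ)/def2-SVP in the gas phase. The blind forecast of 20.0 kcal/mol for the barrier in electronic energy above the complex of the two partners at B3LYP-D3(BJ)/def2-SVP in the gas phase was 1.4 kcal/mol too high, which counts as a hit.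

C11-C6 and C10-C8 are about equally far along at the transition state. The blind forecast that the transition state would be central does not hold: early or late is judged here by the bond orders: on average the two forming bonds have come 31% of their way at the transition state (early under 40%, late over 60%), which makes it early; the place on the way, in per cent of the stretch, is a second measure.

Do the two new bonds change together or one after the other? The blind forecast that C11-C6 would change before C10-C8 along the path stays open: the calculation does not settle it.

As for the shape of the path, the forecast that the path would run in one stage holds: along the path the bonds change in one stage.

Then look again at C10-C8 and C11-C6: once 49% of the stretch of the path in which the bonds change lies behind, the electronic energy at B3LYP-D3(BJ)/def2-SVP in the gas phase has come to 17.8 kcal/mol above the complex of the two partners; C10-C8 measures 2.13 Å (bond order 0.40), C11-C6 measures 2.07 Å (0.43).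

From the point at 49% of that stretch the energy has 53.8 kcal/mol yet to fall to the minimum at the product end of the path. Overall, the calculation gives a reaction energy of -36.0 kcal/mol between the minima at the two ends of the path, in electronic energy at B3LYP-D3(BJ)/def2-SVP in the gas phase.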